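On the left of `C[N-:9][N+:1]#[C:2]C(F)(F)F.Clc1ccccc1C[C:6]#[CH:7]>>C[n:9]1[n:1][c:2](C(F)(F)F)[c:6](Cc2ccccc2Cl)[cH:7]1`, N9 carries a methyl group and a formal negative charge, N1 carries a formal positive charge, and C2 carries the trifluoromethyl group. The second molecule is a terminal alkyne: C6 bears a methylene group linked to a chlorinated benzene ring, and C7 bears hydrogen. Two new bonds, C2-C6 and N9-C7, close a five-membered ring made of N9, N1, C2, C6 and C7.

The step drawn here, read from left to right, is a 1,3-dipolar cycloaddition of a nitrile imine to an alkyne.

The forecaster reasoned that the trifluoromethyl group on C2 would lower the empty orbital of the dipole and help it react with the alkyne. The forecaster argued that pairing C2 with the substituted carbon C6 would give a somewhat higher barrier than the opposite orientation. The chlorinated ring should have a small electronic influence from its remote position. For the reaction energy, the forecaster reasoned that two pi bonds would give way to two sigma bonds. The product should gain the stabilisation of a pyrazole ring, while the dipole should lose its charge-separated character. The forecaster concluded that the step would run downhill.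

Barriers are counted from the separated molecules; unless something else is named they are given in electronic energy, in the gas phase, at ωB97M-V/def2-TZVP//B3LYP-D3(BJ)/def2-SVP. How high is the saddle point? The calculation gives a barrier of 9.2 kcal/mol in electronic energy above the separated molecules at ωB97M-V/def2-TZVP//B3LYP-D3(BJ)/def2-SVP in the gas phase. The blind forecast of 13.0 kcal/mol for the barrier in electronic energy above the separated molecules at ωB97M-V/def2-TZVP//B3LYP-D3(BJ)/def2-SVP in the gas phase was 3.8 kcal/mol too high.

Zero-point energy is the vibrational energy that a molecule retains even in its lowest vibrational state. Inclusion of this term leaves a barrier of 9.9 kcal/mol in electronic energy with zero-point energy above the separated molecules at ωB97M-V/def2-TZVP//B3LYP-D3(BJ)/def2-SVP in the gas phase. Enthalpy comes next, with a barrier of 9.5 kcal/mol in enthalpy above the separated molecules at ωB97M-V/def2-TZVP//B3LYP-D3(BJ)/def2-SVP in the gas phase. Free energy brings a barrier of 24.4 kcal/mol in free energy (harmonic, 1 atm) above the separated molecules at ωB97M-V/def2-TZVP//B3LYP-D3(BJ)/def2-SVP in the gas phase. A separate treatment of the low modes yields a barrier of 24.9 kcal/mol in free energy (low modes after Grimme, 1 atm) above the separated molecules at ωB97M-V/def2-TZVP//B3LYP-D3(BJ)/def2-SVP in the gas phase. The other standard state produces a barrier of 22.5 kcal/mol in free energy (harmonic, 1 M) above the separated molecules at ωB97M-V/def2-TZVP//B3LYP-D3(BJ)/def2-SVP in the gas phase. Its counterpart for the treated low modes is a barrier of 23.0 kcal/mol in free energy (low modes after Grimme, 1 M) above the separated molecules at ωB97M-V/def2-TZVP//B3LYP-D3(BJ)/def2-SVP in the gas phase.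

The count can also start from the complex that the two molecules form at the reactant end of the path. From that complex, the climb comes out as a barrier of 15.7 kcal/mol in electronic energy above the complex of the two partners at ωB97M-V/def2-TZVP//B3LYP-D3(BJ)/def2-SVP in the gas phase. In free energy, the same starting point carries a barrier of 17.1 kcal/mol in free energy (harmonic, 1 M) above the complex of the two partners at ωB97M-V/def2-TZVP//B3LYP-D3(BJ)/def2-SVP in the gas phase.

The step ends at `Cn1cc(Cc2ccccc2Cl)c(C(F)(F)F)n1`. The path spans a -108.6 kcal/mol reaction energy in electronic energy between the minima at the two ends of the path at B3LYP-D3(BJ)/def2-SVP in the gas phase. It also spans a -111.4 kcal/mol reaction energy in electronic energy between the minima at the two ends of the path at ωB97M-V/def2-TZVP//B3LYP-D3(BJ)/def2-SVP in the gas phase. The two sides span a -118.0 kcal/mol reaction energy in electronic energy between the separate, relaxed molecules of the two sides at ωB97M-V/def2-TZVP//B3LYP-D3(BJ)/def2-SVP in the gas phase. The blind forecast of -78.0 kcal/mol for the reaction energy in electronic energy between the separate, relaxed molecules of the two sides at ωB97M-V/def2-TZVP//B3LYP-D3(BJ)/def2-SVP in the gas phase was 40.0 kcal/mol too high.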